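Which bonds does the step `COC(=O)[C:6]1([O:2][C:8](SC)=[S:3])CC[CH2:4]1>>COC(=O)[C:6]1=[CH:4]CC1.CS[C:8](=[O:2])[SH:3]` make and break, and what stands on each side of it?

As drawn, from left to right, this step is a Chugaev elimination.

The bond H4-S3 has to form, and the bonds H4-C4 and C6-O2 have to break. On the left stands one molecule, `COC(=O)[C:6]1([O:2][C:8](=[S:3])SC)CC[CH2:4]1`: a four-membered carbon ring in which C6 carries a methyl ester group and the oxygen O2. O2 links C6 to C8, and C8 bears the thione sulfur S3 and a methylthio group. C4 is the ring methylene next to C6, and H4 is one of its two hydrogens. On the right stand two molecules. The first, `COC(=O)[C:6]1=[CH:4]CC1`, is a cyclobutene carrying the methyl ester group on C6. The second, `CS[C:8](=[O:2])[SH:3]`, is an open-chain molecule in which C8 holds O2 as a carbonyl oxygen, S3 as a thiol sulfur, and the methylthio group. H4 passes from C4 to S3. O2 leaves C6 and stays on C8, where O2-C8 rises to a double bond and C8-S3 drops to a single bond. In the ring, C4-C6 rises to a double bond.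

The comparison is of electronic energies in the gas phase; the geometries come from B3LYP-D3(BJ)/def2-SVP and stay the same at both levels; reaction energies are differences between the separate, relaxed molecules of the two sides.

From M06-2X/def2-TZVP to ωB97M-V/def2-TZVP this step's reaction energy goes from 17.0 kcal/mol to 16.6 kcal/mol; that is a shift of -0.4 kcal/mol.

For this class (224 counted steps), the same change of level shifts the reaction energy by -0.8 kcal/mol in the median, by -1.3 kcal/mol to -0.3 kcal/mol in eight of ten; this step, not one of those counted, lies inside that span.

Given a further step of the class, take 0.8 kcal/mol off the value at M06-2X/def2-TZVP, and the result estimates that step's reaction energy at ωB97M-V/def2-TZVP, usually to within 0.5 kcal/mol, as far as that span reaches from the median; the margin tells how well the one level can stand in for the other in this class, not how accurate either is; the margin, 0.5 kcal/mol, is more than half of the median's 0.8 kcal/mol: the rule tells which way the reaction energy shifts rather than by how much.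

On this step: 17.0 kcal/mol less 0.8 kcal/mol gives 16.2 kcal/mol, where ωB97M-V/def2-TZVP gives 16.6 kcal/mol; the two values lie 0.4 kcal/mol apart, inside the margin; without the median shift the gap is the same, 0.4 kcal/mol.

How often such an estimate holds was counted on some computed cases of the class; for further cases it may hold less often.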